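On seeing the five-membered ring `C[C:2]1=[CH:4][NH:1][CH:7](C)[NH:9]1`, the forecaster thought of a ring opening in which the saturated carbon C7 lets go of N1. The drawn structures say this much by themselves. In the reactant C7 bears a methyl group and is joined to both nitrogen atoms, N1 and N9. C2 bears the other methyl group and is joined to C4 by a double bond. In the product `[H]/[N:1]=[CH:4]\[C:2](C)=[NH+:9]/[CH-:7]C` the ring is gone: C7-N1 breaks, and an open chain is left that runs from N1 over C4, C2 and N9 to C7. As drawn, N9 carries a formal positive charge and C7 a formal negative one.

The forecaster reasoned that the electron pair of the breaking bond would stay on C7. It reasoned further, mistakenly, that a pair freed on N1 would push toward C4, and that the double bond at C4 would shift toward N9; if C7 keeps the bonding pair, none is freed on N1, and the electrons flow the other way, from the lone pair of N9 into C2-N9 and from the C2-C4 double bond into N1-C4. The forecaster judged such an opening to be costly in the gas phase. It argued that the ring should offer no relief on opening, that the bond to be broken would be an ordinary single bond, and that the product would be charge-separated. The spread of the charge over the chain was expected to soften this cost. The methyl group on C7 was thought to hurt the developing carbanion somewhat, while the methyl group on C2 was thought to help the positive end. The forecaster concluded that the saddle point should lie toward the product side, since bond breaking and charge separation would have to be advanced before the conjugation of the chain could set in. The C7-N1 separation there was expected to exceed a normal single bond while staying short of full rupture.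

Now the calculation. On the course of the reaction, the path runs in one stage, and the reacting atoms form a ring of five atoms at the transition state. The bond in question starts from a C7-N1 distance of 1.48 Å at the reactant end of the path, and the calculation gives a C7-N1 distance of 2.46 Å at the transition state. The saddle point has a single imaginary frequency of 874i cm-1. For what comes next, by bond order is meant the Wiberg bond order in the IAO basis, by charge the IAO charge. The calculation gives a bond order of 0.28 for C7-N1 at the transition state, and C7-N1 has made 83% of its change in bond order. Along the chain it finds a bond order of 1.48 for C7-N9, a bond order of 1.42 for N1-C4 and a bond order of 1.51 for C2-C4. The charges at the two ends of the breaking bond come next. The calculation puts N1 with a charge of -0.38 e at the reactant end of the path and N1 with a charge of -0.60 e at the transition state. For the carbon end it gives C7 with a charge of 0.11 e at the reactant end of the path and C7 with a charge of 0.09 e at the transition state. The guess that C7 would keep the pair as a developing carbanion does not hold at the transition state, where N1 has gained negative charge and C7 hardly any.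

The question of cost remains. As a convention, energies are given in electronic energy at B3LYP-D3(BJ)/def2-SVP in the gas phase, unless something else is named, and a barrier is counted from the minimum at the reactant end of the path. The calculation gives a barrier of 56.2 kcal/mol in electronic energy above the minimum at the reactant end of the path at B3LYP-D3(BJ)/def2-SVP in the gas phase. The open chain is reached with a reaction energy of 26.6 kcal/mol in electronic energy between the minima at the two ends of the path at B3LYP-D3(BJ)/def2-SVP in the gas phase. With the other two functionals, on this one geometry the barrier in electronic energy above the minimum at the reactant end of the path in the gas phase comes to 62.0 kcal/mol at M06-2X/def2-TZVP, 62.3 kcal/mol at ωB97M-V/def2-TZVP and 56.2 kcal/mol at B3LYP-D3(BJ)/def2-SVP.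

The verdicts go item by item. On the position of the saddle point: the blind forecast that the transition state would be late holds: the saddle point is late. On the breaking bond: the blind forecast of 2.20 Å for C7-N1 at the transition state came out 0.26 Å too short. On the barrier: the blind forecast of 39.0 kcal/mol for the barrier in electronic energy above the minimum at the reactant end of the path at B3LYP-D3(BJ)/def2-SVP in the gas phase came out 17.2 kcal/mol too low. This step's reaction energy is better taken from ωB97M-V/def2-TZVP, which on the same geometries gives +35.7 kcal/mol.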